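Two bonds have to break in `C[C:5]1=[C:9](Br)[C@@H:6]2[O:3][C:11](=O)[C@@:1]1(Cl)[CH:4]=[CH:2]2>>O=[C:11]=[O:3].C[c:5]1[c:1](Cl)[cH:4][cH:2][cH:6][c:9]1Br`: C1-C11 and C6-O3, and no bond between separate atoms is drawn as forming. As drawn, from left to right, this step is a retro-Diels-Alder loss of carbon dioxide from the bicyclic adduct of a 2-pyrone and an alkyne. The reactant is a bicyclic lactone with C1 and C6 as its bridgeheads. Three bridges of two atoms each join them: C5 and C9, linked by a double bond; C4 and C2, also linked by a double bond; and C11 and O3, the carbonyl carbon and the ring oxygen of the ester group. Each pair of bridges closes a six-membered ring, so the skeleton contains three such rings. C1 carries a chlorine atom, and its other neighbours are C11, C4 and C5. C6 carries a hydrogen atom, and its other neighbours are O3, C2 and C9. C5, next to C1, bears a methyl group. C9, next to C6, bears a bromine atom. C4 and C2 each bear a hydrogen atom. C11 carries the carbonyl oxygen outside the rings.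

Breaking C1-C11 and C6-O3 removes the bridge of C11 and O3 as one molecule, `O=[C:11]=[O:3]`. In that molecule O3-C11 rises to a double bond, beside the carbonyl bond that C11 already has. The atoms left behind run in the order C1, C4, C2, C6, C9, C5 around a six-membered ring, and this ring is the benzene ring of `C[c:5]1[c:1](Cl)[cH:4][cH:2][cH:6][c:9]1Br`. Within it C1-C4, C1-C5, C2-C6 and C6-C9, drawn single in the reactant, gain double-bond character, while C4-C2 and C5-C9, drawn double in the reactant, become bonds of the benzene ring. Each bridgehead goes from four neighbours to three, with the chlorine atom still on C1 and the hydrogen atom still on C6. The methyl group on C5 then stands in the product between the chlorine on C1 and the bromine on C9. How far have C1-C11 and C6-O3 come at the saddle point?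

Counted from the minimum at the reactant end of the path, the energies are electronic, at B3LYP-D3(BJ)/def2-SVP in the gas phase; how far a bond has come is measured by the share made of its change in Wiberg bond order from end to end of the path. This step's barrier is 14.6 kcal/mol and its reaction energy -54.8 kcal/mol. The saddle point in numbers: C1-C11 1.82 Å (bond order 0.58) and C6-O3 1.88 Å (bond order 0.47). 41%: so far, on the mean, the two breaking bonds have come at the saddle point; over 372 steps of the class, computed alike, the median is 39%, and the middle eight tenths run from 36% to 41%: this step lies at the upper edge of that span, within a point of its end. Halved at the median of their reaction energies, -53.4 kcal/mol, these steps show a median of 39% at the saddle points of the more downhill half and of 39% in the other half: within a point of each other: in this class the two halves do not part; this step is of the more downhill half. Three classes computed alike, in the order of their median reaction energies, each with that median and with the median of how far the bonds have come at its saddle points: this step's class, 372 steps: -53.4 kcal/mol, 39%; a 1,3-dipolar cycloaddition of a nitrone to a thiocarbonyl group, 32 steps: -15.2 kcal/mol, 34%; an uncatalysed transfer of two hydrogens from an alcohol to a carbonyl group, 133 steps: +6.0 kcal/mol, 51%. Over the steps of this step's class the bond in C1-C11's place is the further along at the saddle point in 0 of every 100, the one in C6-O3's place in 83; in 17 the two are level or no call can be made; for this step no call can be made. In this step's class the bonds have come within 3 points of the class's median in eight of ten or more of the steps: so much to allow for on a next step of the class.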